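When `C[C:3](C)=[S+:2][O-:9]` meets `CCOC[C:7]#[CH:4]`, can the calculation tell which alkyne carbon ends up bonded to oxygen? One partner holds its reacting atoms in a row, C3, S2 and O9, with two methyl groups on C3, a formal positive charge on S2 and a formal negative charge on O9. The other has a terminal triple bond between C4, which bears the hydrogen, and C7, which bears the ethoxymethyl side chain. C3 and O9 are the two ends of the row, and each must find a carbon of the triple bond. Two pairings exist, and the drawn structures spell out both of them.

One pairing is the substituted carbon at oxygen path, `C[C:3](C)=[S+:2][O-:9].CCOC[C:7]#[CH:4]>>CCOC[C:7]1=[CH:4][C:3](C)(C)[S:2][O:9]1`. Here C3-C4 and O9-C7 form. In its product the ring carbon with the side chain is bonded to oxygen, and the ring carbon with the hydrogen is bonded to the carbon with the two methyl groups. The other pairing is the substituted carbon at carbon path, `C[C:3](C)=[S+:2][O-:9].CCOC[C:7]#[CH:4]>>CCOC[C:7]1=[CH:4][O:9][S:2][C:3]1(C)C`. Here C3-C7 and O9-C4 form. In this product the ring carbon with the side chain stands next to the carbon with the two methyl groups, and the ring carbon with the hydrogen is bonded to oxygen.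

Both products are five-membered rings built from C3, S2, O9 and the two former alkyne carbons, and the formal charges are gone from both. On each path C3-S2 drops to a single bond, and the triple bond between C4 and C7 becomes a double bond within the ring. S2 keeps its neighbours C3 and O9 throughout. The two paths therefore share their atoms and differ in the pairing of the ends.

By bond order is meant the Wiberg bond order in the IAO basis, by charge the IAO charge, at B3LYP-D3(BJ)/def2-SVP. Three questions are open. How far has each new bond come at each transition state? How high is each barrier? And where do the two transition states differ?

In both transition states the reacting atoms form a ring of five atoms. For the pairing that joins C7 to O9, the calculation finds that C3-C4 stands at 37% of its change in bond order at the transition state of the substituted carbon at oxygen path, and O9-C7 stands at 24% of its change in bond order. The pairing that joins C3 to C7 has its own two figures: C3-C7 stands at 31% of its change in bond order at the transition state of the substituted carbon at carbon path, and O9-C4 stands at 30% of its change in bond order. Along the reaction coordinate, the transition state is early in both paths.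

Now the energies. The setting, unless another is named: electronic energy, ωB97M-V/def2-TZVP//B3LYP-D3(BJ)/def2-SVP, the gas phase, with a barrier measured from the separated molecules. In the calculation, the barrier in electronic energy above the separated molecules at ωB97M-V/def2-TZVP//B3LYP-D3(BJ)/def2-SVP in the gas phase on the substituted carbon at oxygen path, 23.2 kcal/mol, and that on the substituted carbon at carbon path, 24.2 kcal/mol, are about the same. Put as a single gap, the barrier in electronic energy above the separated molecules at ωB97M-V/def2-TZVP//B3LYP-D3(BJ)/def2-SVP in the gas phase of the substituted carbon at carbon path and that of the substituted carbon at oxygen path lie 1.0 kcal/mol apart, which counts as about the same. On the question from the opening line, the substituted carbon at oxygen path and the substituted carbon at carbon path lie too close to name a winner. For the two ring products, the reaction energy in electronic energy between the separate, relaxed molecules of the two sides at ωB97M-V/def2-TZVP//B3LYP-D3(BJ)/def2-SVP in the gas phase on the substituted carbon at oxygen path, -50.0 kcal/mol, and that on the substituted carbon at carbon path, -49.2 kcal/mol, are about the same.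

What differs between the two transition states? The carbon with the two methyl groups comes first: the charge on C3 at the transition state of the substituted carbon at oxygen path, -0.08 e, and that at the transition state of the substituted carbon at carbon path, -0.10 e, are about the same. At the oxygen end, the charge on O9 at the transition state of the substituted carbon at carbon path, -0.69 e, is more positive than that at the transition state of the substituted carbon at oxygen path, -0.73 e. The alkyne carbons on the path that puts the side-chain carbon at oxygen carry -0.26 e on C4 at the transition state of the substituted carbon at oxygen path and 0.04 e on C7. On the rival path the same two atoms carry -0.12 e on C7 at the transition state of the substituted carbon at carbon path and -0.13 e on C4. As for the balance between the two new bonds of the rival path, at the transition state of the substituted carbon at carbon path, C3-C7 and O9-C4 are about equally far along. For the level used for the geometries, the barrier in electronic energy above the separated molecules at B3LYP-D3(BJ)/def2-SVP in the gas phase on the substituted carbon at oxygen path, 13.1 kcal/mol, is lower than that on the substituted carbon at carbon path, 14.2 kcal/mol.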